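`C=[C:5]=[C:2](N)/[N:4]=[CH:7]/C`

The bond to be made is C7-C5, and the bonds whose order changes are C2-C5, C2-N4 and C7-N4, all read from the reaction `C=[C:5]=[C:2](N)/[N:4]=[CH:7]/C>>C=[C:5]1[C:2](N)=[N:4][CH:7]1C`. In this step, as in every member of its class, a carbon-carbon bond forms, a carbon-nitrogen single bond becomes a double bond, a carbon-carbon double bond becomes a single bond and a carbon-nitrogen double bond becomes a single bond; the members are steps that start from one molecule, all from a public data set and recomputed here. The sorting looks at the changing bonds and at which of them share an atom, at nothing beyond in the molecule; the members hold up to 10 non-hydrogen atoms. The reactant is an open chain. C5 is the central carbon of an allene unit, with one double bond to a terminal methylene group and another to C2. C2 bears an amino group and a single bond to N4. N4 carries a double bond to C7, and C7 bears a methyl group and one hydrogen. C5 and C7 are linked through C2 and N4 and have no bond to each other in the reactant. At the saddle point the reacting atoms form a ring of four atoms. The new bond C7-C5 closes, C2-C5 drops to a single bond, C2-N4 rises to a double bond and C7-N4 drops to a single bond. The product is a four-membered ring, with the methylene group exocyclic on C5, the amino group on the ring carbon C2, and the methyl group and hydrogen on C7, now a saturated ring carbon. Barriers from the minimum at the reactant end of the path, in electronic energy, in the gas phase, on geometries optimised at B3LYP-D3(BJ)/def2-SVP. Between M06-2X/def2-TZVP and ωB97M-V/def2-TZVP this step's barrier moves by -2.2 kcal/mol: from 25.9 kcal/mol to 23.7 kcal/mol. That move has a median of -2.1 kcal/mol in its class (289 steps computed alike) and runs from -2.8 kcal/mol to -1.5 kcal/mol in eight of ten: this step lies inside that span. For a next step of this class computed alike, add the class's median to its barrier at M06-2X/def2-TZVP and allow 0.7 kcal/mol either way for the barrier at ωB97M-V/def2-TZVP: the sum lay that near in eight of ten or more of the steps counted. Left as it stands, this step's 25.9 kcal/mol at M06-2X/def2-TZVP lies 2.2 kcal/mol from its barrier at ωB97M-V/def2-TZVP; the class's median added gives a sum of 23.8 kcal/mol, 0.1 kcal/mol away: within the allowance. This step is one of the 289 steps counted.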